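Start with what sits on the reacting atoms, taking the 4-bromophenyl member as drawn: `C[Si](C)(C)[N:5]=[N+:2]=[N-:7].Brc1ccc([C:4]#[CH:3])cc1>>C[Si](C)(C)[n:5]1[n:2][n:7][cH:3][c:4]1-c1ccc(Br)cc1`. The azide `C[Si](C)(C)[N:5]=[N+:2]=[N-:7]` carries a trimethylsilyl group on N5, and N7 stands at the open end of the chain of three nitrogens, with N2 between them. The alkyne `[CH:3]#[C:4]c1ccc(Br)cc1` has a terminal carbon, C3, which bears hydrogen, and an inner carbon, C4, which bears the ring. Two bonds form, N5-C4 and N7-C3, and the reacting atoms make a ring of five atoms at the transition state. The product `C[Si](C)(C)[n:5]1[n:2][n:7][cH:3][c:4]1-c1ccc(Br)cc1` is a triazole with the silyl group on N5 and the ring on the neighbouring C4.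

What differs from member to member? The group on C4; the azide is the same throughout. The 4-bromophenyl member and the 4-chlorophenyl member share one plan: a benzene ring with the halogen on the carbon opposite the one joined to C4, as in `[CH:3]#[C:4]c1ccc(Cl)cc1`. The 2-fluorophenyl member `[CH:3]#[C:4]c1ccccc1F` has its halogen on the ring carbon right beside the one joined to C4. The 4-pyridyl member `C#Cc1ccncc1` carries no halogen: a ring nitrogen takes the place opposite that carbon.

What would the structures lead one to expect for the barriers? The forecaster reasoned that the azide's filled orbital would feed the empty orbital of the alkyne. It reasoned that a ring pulling density away from C4 and C3 would ease the closure, and that a ring feeding density back would hinder it. The forecaster expected that the 4-pyridyl member would have the lowest barrier because its ring should lower the alkyne's empty orbital the most. The forecaster judged that the 2-fluorophenyl member would come second because its fluorine should withdraw density close to C4. The forecaster argued, probably mistakenly, that this fluorine would also weaken conjugation between ring and triple bond; a linear triple bond stays conjugated with the ring however the ring is turned. The forecaster thought that bromine and chlorine would both be weak withdrawers. The forecaster reasoned that bromine would donate less back into the ring than chlorine, so the 4-bromophenyl member should come third and the 4-chlorophenyl member last.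

How high is the climb, then? Energies are given in electronic energy at ωB97M-V/def2-TZVP//B3LYP-D3(BJ)/def2-SVP in the gas phase and a barrier is counted from the separated molecules, unless something else is named. Now the four barriers. The blind forecast that the barriers would rise in the order the 4-pyridyl member, the 2-fluorophenyl member, the 4-bromophenyl member and the 4-chlorophenyl member stays open: the calculation does not settle it: in rising order of the barrier in electronic energy above the separated molecules at ωB97M-V/def2-TZVP//B3LYP-D3(BJ)/def2-SVP in the gas phase: the 4-pyridyl member, 20.2 kcal/mol, and the 2-fluorophenyl member, 20.3 kcal/mol, and the 4-bromophenyl member, 20.7 kcal/mol, and the 4-chlorophenyl member, 20.8 kcal/mol, about the same. The spread comes to a range of 0.6 kcal/mol between the lowest and the highest value of the barrier in electronic energy above the separated molecules at ωB97M-V/def2-TZVP//B3LYP-D3(BJ)/def2-SVP in the gas phase in the series.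

Does the reaction energy differ from member to member along with the barrier? In rising order of the reaction energy in electronic energy between the separate, relaxed molecules of the two sides at ωB97M-V/def2-TZVP//B3LYP-D3(BJ)/def2-SVP in the gas phase: the 2-fluorophenyl member, -67.3 kcal/mol; the 4-chlorophenyl member, -66.1 kcal/mol, and the 4-bromophenyl member, -66.0 kcal/mol, and the 4-pyridyl member, -66.0 kcal/mol, about the same.

Where do the reacting atoms stand at the saddle point? The distances of the two new bonds come next. The optimised structures have 2.22 Å for N5-C4 and 2.06 Å for N7-C3 at the transition state of the 4-bromophenyl member and 2.22 Å for N5-C4 and 2.06 Å for N7-C3 at the transition state of the 4-chlorophenyl member. Beside them stand 2.22 Å for N5-C4 and 2.05 Å for N7-C3 at the transition state of the 4-pyridyl member and 2.23 Å for N5-C4 and 2.05 Å for N7-C3 at the transition state of the 2-fluorophenyl member.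

How far have those two bonds come at that point? By bond order is meant the Wiberg bond order in the IAO basis, at B3LYP-D3(BJ)/def2-SVP. Here N5-C4 has made 21% of its change in bond order at the transition state of the 2-fluorophenyl member, and N7-C3 has made 27% of its change in bond order. Beside that, N5-C4 has made 21% of its change in bond order at the transition state of the 4-chlorophenyl member, and N7-C3 has made 27% of its change in bond order. The transition state is early in all four members.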